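At the reactant end of the path, before any bond has started to change, the whole step can be read from one line: `CC(=O)OC[C:6]1=[CH:2][CH2:9][C:7]1=O>>CC(=O)OC[C:6]([CH:2]=[CH2:9])=[C:7]=O`. The step drawn here, read from left to right, is an electrocyclic ring opening of a cyclobutenone to a vinylketene.

Take the left-hand side as a starting material in a notebook. It is a neutral molecule built on a four-membered ring of carbon atoms: C6, C2, C9 and C7 in order round the ring, with C7 joined back to C6. C7 is the ketone carbon and carries the carbonyl oxygen. C6 and C2 share the ring double bond. C9 is a ring methylene with two hydrogens, joined to C2 and to C7. C2 has one hydrogen and no other group. The substituent is on C6: a side chain that starts with a methylene carbon. Going out from C6 one meets that methylene, then the ester oxygen, then the ester carbonyl with its methyl group. So the molecule is an acetate ester, and C6 is the one reacting atom that bears a carbon group outside the ring.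

Now walk round the ring and see what the right-hand side demands. C7-C9 breaks, and the ring is gone. The four carbons stay joined as an open chain, running from C9 through C2 and C6 to C7. C7-C6 rises to a double bond, so C7 becomes the middle carbon of a ketene, double-bonded to C6 on one side and to its oxygen on the other. C2-C9 rises to a double bond, so C9 becomes the methylene end of a vinyl group. C6-C2 drops to a single bond. That makes one bond broken, none formed, and three bonds whose order changes.

On the right-hand side C6 holds three things: the ketene carbon C7, the vinyl group through C2, and the same side chain with its ester. The bonds of that side chain are drawn alike on both sides of the arrow. Both structures hold the same atoms, so one molecule goes in and one isomer comes out.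

Energies are electronic, at B3LYP-D3(BJ)/def2-SVP in the gas phase, counted from the minimum at the reactant end of the path; how far a bond has come means the share made of its change in Wiberg bond order between the path's two ends. This step's barrier is 26.1 kcal/mol and its reaction energy -3.3 kcal/mol. At the saddle point C7-C9 measures 2.11 Å (bond order 0.45). 56%: so far the breaking bond has come at the saddle point; over 632 steps of the class, computed alike, the median is 59%, and the middle eight tenths run from 56% to 63%: this step lies at the lower edge of that span, within a point of its end. Cut in two at their median reaction energy, -1.5 kcal/mol, these steps part so: the half with the lower reaction energies has its saddle points at a median of 58%, the other half at 60%: in this class the bonds have come less far at the saddle points of the steps with the lower reaction energies; this step is of the half with the lower reaction energies. Beside two other classes computed alike, from the most downhill on, each with its median reaction energy and the median of how far the bonds have come at its saddle points: a Diels-Alder reaction, 3,848 steps: -34.9 kcal/mol, 35%; a six-electron ring closure of a dienylketene to a cyclohexa-2,4-dienone, 94 steps: -28.2 kcal/mol, 28%; this step's class, 632 steps: -1.5 kcal/mol, 59%. Within 4 points of the median of this step's class: there lie eight of ten or more of its steps, and so much a next step of the class has to allow for; less far the lower that next step's reaction energy.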